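The reactant end of the path holds two molecules. One is `C[N-:9][N+:4]#[C:5]c1cc(F)cc(F)c1`: a methyl group is attached to N9, which bears a formal negative charge; N9 is singly bonded to N4, which bears a formal positive charge; and N4 is triply bonded to C5, the carbon that carries a phenyl ring with two fluorine atoms. The other is `c1csc([CH:8]=[O:3])c1`, in which C8 holds a hydrogen atom and a thiophene ring and is doubly bonded to O3. The reaction as drawn is `C[N-:9][N+:4]#[C:5]c1cc(F)cc(F)c1.c1csc([CH:8]=[O:3])c1>>C[N:9]1[N:4]=[C:5](c2cc(F)cc(F)c2)[O:3][C@@H:8]1c1cccs1`. The step drawn here, read from left to right, is a 1,3-dipolar cycloaddition of a nitrile imine to a carbonyl group.

Read from the drawing, two new bonds form: C5-O3 and N9-C8. No drawn bond breaks outright; O3-C8 drops to a single bond and C5-N4 drops to a double bond. The product carries a five-membered ring. Its ring atoms, in sequence, are N9, N4, C5, O3 and C8, and the formal charges on N9 and N4 are gone from the drawing. The methyl group stays on N9, the fluorinated phenyl ring on C5 and the thiophene ring on C8. In the drawn product C8 is a stereocentre. What remains open is how high the path climbs, where its saddle point lies and how far the two new bonds have come there.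

Throughout, energies are given in electronic energy at B3LYP-D3(BJ)/def2-SVP in the gas phase and a barrier is counted from the complex of the two partners, unless something else is named. The bond orders are of Wiberg's kind, in the IAO basis and the charges are IAO charges. C5-O3 and N9-C8 are the distances to look at along the path. The point at 25% of the stretch of the path in which the bonds change has an electronic energy at B3LYP-D3(BJ)/def2-SVP in the gas phase of 8.8 kcal/mol above the complex of the two partners, with 2.32 Å for C5-O3 (bond order 0.10), 2.36 Å for N9-C8 (0.16). Where does the transition state lie on the path that joins C5 to O3 and N9 to C8? The transition state is reached at 44% of the stretch of the path in which the bonds change. How high does the saddle point on the way to the ring of N9, N4, C5, O3 and C8 stand? The calculation gives a barrier that comes to 10.8 kcal/mol in electronic energy above the complex of the two partners at B3LYP-D3(BJ)/def2-SVP in the gas phase. Beside it stands a barrier that comes to 10.8 kcal/mol in electronic energy above the complex of the two partners at ωB97M-V/def2-TZVP//B3LYP-D3(BJ)/def2-SVP in the gas phase. How far have C5-O3 and N9-C8 changed in bond order at that point? At the transition state the two forming bonds stand, on average, at 26% of their change in bond order; under 40% counts as early and over 60% as late, so it is early; the per cent of the stretch measures something else, the place on the way. Along the path the bonds change in one stage.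

Beyond the saddle point, C5-O3 and N9-C8 are again the bonds to look at: the point at 74% of the stretch of the path in which the bonds change has an electronic energy at B3LYP-D3(BJ)/def2-SVP in the gas phase of 4.9 kcal/mol below the complex of the two partners, with 1.66 Å for C5-O3 (bond order 0.75), 1.86 Å for N9-C8 (0.67). The path goes on beyond the point at 74% of that stretch: the energy there is still 36.0 kcal/mol above the minimum at the product end of the path. The calculation assigns the step a reaction energy that comes to -40.9 kcal/mol in electronic energy between the minima at the two ends of the path at B3LYP-D3(BJ)/def2-SVP in the gas phase. With the geometries unchanged, a better level, ωB97M-V/def2-TZVP, gives this step a reaction energy of -52.2 kcal/mol.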